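In `C/[N+:2]([O-:4])=[CH:6]/C1CC1` the carbon C6 carries one hydrogen and a cyclopropyl group, the nitrogen N2 carries a methyl group and a formal positive charge, and the oxygen O4 carries the formal negative charge. In `C[C:8]#[C:9]Br` the triple bond joins C8, which bears a methyl group, to C9, which bears the bromine atom. The product `C[N:2]1[O:4][C:9](Br)=[C:8](C)[C@H:6]1C1CC1` has C6 bonded to C8 and O4 bonded to C9. Two bonds form in this step, C6-C8 and O4-C9, and none of the drawn bonds breaks. The bond C6-N2 drops to a single bond, and the triple bond between the two alkyne carbons is drawn as a double bond in the product. The formal charges on N2 and O4 are gone in the product, whose new ring counts five members as drawn, and the bromine ends up on the ring carbon next to oxygen. At the saddle point the reacting atoms form a ring of five atoms. The saddle point and the minima on both sides of it were optimised at a single level; every further level enters as a single point on those geometries. How high is the barrier at the level of the geometries, how much energy does the ring closure set free, and what do the remaining levels give for the same quantities? A convention comes before any energy: the level is B3LYP-D3(BJ)/def2-SVP in the gas phase and the energies are given in electronic energy, unless something else is named; a barrier is counted from the separated molecules. For the approach of the two molecules the calculation finds a 10.8 kcal/mol barrier in electronic energy above the separated molecules at B3LYP-D3(BJ)/def2-SVP in the gas phase. The step ends with a reaction energy in electronic energy between the separate, relaxed molecules of the two sides at B3LYP-D3(BJ)/def2-SVP in the gas phase that comes to -50.3 kcal/mol. The next level keeps the basis set and leaves out the dispersion term; here the single points yield a 19.6 kcal/mol barrier in electronic energy above the separated molecules at B3LYP/def2-SVP//B3LYP-D3(BJ)/def2-SVP in the gas phase, and going from B3LYP-D3(BJ)/def2-SVP to B3LYP/def2-SVP//B3LYP-D3(BJ)/def2-SVP, in electronic energy in the gas phase, raises the barrier, counted from the separated molecules, by 8.9 kcal/mol. Its companion number is a reaction energy in electronic energy between the separate, relaxed molecules of the two sides at B3LYP/def2-SVP//B3LYP-D3(BJ)/def2-SVP in the gas phase that comes to -41.8 kcal/mol. With the dispersion term kept and the basis set exchanged, the computed result is a 15.1 kcal/mol barrier in electronic energy above the separated molecules at B3LYP-D3(BJ)/def2-TZVP//B3LYP-D3(BJ)/def2-SVP in the gas phase, and going from B3LYP-D3(BJ)/def2-SVP to B3LYP-D3(BJ)/def2-TZVP//B3LYP-D3(BJ)/def2-SVP, in electronic energy in the gas phase, raises the barrier, counted from the separated molecules, by 4.4 kcal/mol. For the whole step this level has a reaction energy in electronic energy between the separate, relaxed molecules of the two sides at B3LYP-D3(BJ)/def2-TZVP//B3LYP-D3(BJ)/def2-SVP in the gas phase that comes to -43.1 kcal/mol. Two further levels remain. One of them furnishes a 12.0 kcal/mol barrier in electronic energy above the separated molecules at M06-2X/6-31G(d)//B3LYP-D3(BJ)/def2-SVP in the gas phase, beside a reaction energy in electronic energy between the separate, relaxed molecules of the two sides at M06-2X/6-31G(d)//B3LYP-D3(BJ)/def2-SVP in the gas phase that comes to -56.6 kcal/mol. Against the level of the geometries, going from B3LYP-D3(BJ)/def2-SVP to M06-2X/6-31G(d)//B3LYP-D3(BJ)/def2-SVP, in electronic energy in the gas phase, raises the barrier, counted from the separated molecules, by 1.3 kcal/mol. The other provides a 15.0 kcal/mol barrier in electronic energy above the separated molecules at ωB97M-V/def2-TZVP//B3LYP-D3(BJ)/def2-SVP in the gas phase, beside a reaction energy in electronic energy between the separate, relaxed molecules of the two sides at ωB97M-V/def2-TZVP//B3LYP-D3(BJ)/def2-SVP in the gas phase that comes to -51.8 kcal/mol. As for its shift, going from B3LYP-D3(BJ)/def2-SVP to ωB97M-V/def2-TZVP//B3LYP-D3(BJ)/def2-SVP, in electronic energy in the gas phase, raises the barrier, counted from the separated molecules, by 4.3 kcal/mol.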